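How far can someone get on this ketene step with nothing but the drawn structures in hand?

Let us start with what the forecaster had on the desk. It could see the structures, the list of bonds that change, the level and the medium, and it could see no number from the calculation: no energy and no distance. So we begin with the same things. Here is the reaction as drawn: `CC[CH:2]=[C:6]=O.CC[C:7](C)=[C:4]=O>>CC[C@@H:2]1[C:6](=O)[C@:7](C)(CC)[C:4]1=O`. As drawn, from left to right, this step is a [2+2] cycloaddition of two ketenes to a cyclobutane-1,3-dione. Partner A is `CC[CH:2]=[C:6]=O`, which bears C2 and C6, and partner B is `CC[C:7](C)=[C:4]=O`, which bears C4 and C7.

Now read the drawing atom by atom. In partner A, C2 carries one hydrogen and an ethyl group, and C6 bears the oxygen. In partner B, C7 carries a methyl and an ethyl group, and C4 bears the oxygen. Two bonds form, C2-C4 and C6-C7, and each joins the alkyl-bearing carbon of one partner to the oxygen-bearing carbon of the other. C2-C6 drops to a single bond, and so does C7-C4. The product is a four-membered carbon ring that holds two carbonyl groups across from each other.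

From these structures the forecaster reasoned that the central carbon of a ketene is strongly electrophilic and its end carbon nucleophilic. It judged C2 the better nucleophile because it pictured C2 as the least hindered end carbon. It expected C2 to attack C4. C2-C4 should therefore be well developed at the transition state. C6-C7 should still be long there, and the forecaster thought the methyl and ethyl groups on C7 would discourage closure at that carbon. The forecaster argued that alkyl groups on both partners would make the ketenes less electrophilic, and it expected the building of a quaternary ring carbon to keep the barrier from being low. It concluded that the transition state should be early because one bond would be partly made, the other hardly begun and the cumulene geometry only partly bent.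

Now we can open the calculation, beginning with the geometry. The saddle point has a single imaginary frequency of 162i cm-1. In that motion, C2-C4 makes up 15% of the stretching of the two forming bonds in the imaginary mode, and C6-C7 makes up 85% of the stretching of the two forming bonds in the imaginary mode.

Take the two bonds one at a time. The optimised structure has a C2-C4 distance of 1.64 Å at the transition state. The forecast of 1.98 Å for C2-C4 was 0.34 Å too long. The other new bond shows a C6-C7 distance of 2.70 Å. The forecast of 2.75 Å for C6-C7 was 0.05 Å too long, which counts as a hit. As a scale for both, the ring has a C2-C4 distance of 1.54 Å at the product end of the path and a C6-C7 distance of 1.55 Å.

The next question is how high the pass is. What follows is electronic energy at ωB97X-D/def2-TZVP on geometries from B3LYP-D3(BJ)/def2-SVP in the gas phase wherever nothing else is named, with each barrier counted from the separated molecules. Each molecule has to be bent into its saddle-point shape, and the electronic distortion energy of partner A at B3LYP-D3(BJ)/def2-SVP in the gas phase, 13.5 kcal/mol, is smaller than that of partner B, 36.8 kcal/mol. Opposite that stands an electronic interaction energy of -33.9 kcal/mol between the two distorted partners at the transition state at B3LYP-D3(BJ)/def2-SVP in the gas phase. The climb comes out as a barrier in electronic energy above the separated molecules at B3LYP-D3(BJ)/def2-SVP in the gas phase that comes to 16.5 kcal/mol. Next comes a barrier in electronic energy above the separated molecules at ωB97X-D/def2-TZVP//B3LYP-D3(BJ)/def2-SVP in the gas phase that comes to 21.3 kcal/mol. The blind forecast of 28.0 kcal/mol for the barrier in electronic energy above the separated molecules at ωB97X-D/def2-TZVP//B3LYP-D3(BJ)/def2-SVP in the gas phase was 6.7 kcal/mol too high. For the whole step, the calculation has a reaction energy of -32.2 kcal/mol in electronic energy between the separate, relaxed molecules of the two sides at ωB97X-D/def2-TZVP//B3LYP-D3(BJ)/def2-SVP in the gas phase.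

What remains is the look of the saddle point, and for that we turn to charges and bond orders. By bond order is meant the Wiberg bond order in the IAO basis, by charge the IAO charge, at B3LYP-D3(BJ)/def2-SVP. Between the partners, partner A has given up 0.40 e of charge at the transition state, and partner B has taken up 0.40 e of charge at the transition state. The forming bonds show C2-C4 with a bond order of 0.74 at the transition state and C6-C7 with a bond order of 0.14. The two old cumulated bonds, in the same structure, show C2-C6 with a bond order of 1.19 and C7-C4 with a bond order of 1.42. Along the path, C2-C4 has made 79% of its change in bond order, and C6-C7 has made 15% of its change in bond order. On average the two forming bonds stand at 47% of their change in bond order. As for the character of this saddle point, the blind forecast that the transition state would be early does not hold: this is a central transition state.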